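`CC(C)(C)C[CH:7]=[O+:9][BH3-:8]`

Let us begin with what the drawing gives us. C7 carries one hydrogen and a methylene group, and that methylene group bears a tert-butyl group. C7 is double-bonded to O9, and O9 has a formal positive charge. O9 is bonded to B8, which has a formal negative charge and carries three hydrogens, H8 among them.

Here is the step as drawn: `CC(C)(C)C[CH:7]=[O+:9][BH3-:8]>>CC(C)(C)C[CH2:7][O:9][BH2:8]`

H8-C7 forms and B8-H8 breaks, and in the same step C7-O9 drops to a single bond. On the right of the arrow, the two formal charges are gone.

As drawn, from left to right, this step is a hydride shift from boron to carbon in the Lewis adduct of a borane and a carbonyl compound.

How high is the saddle point between these two structures? And when we say "the barrier", which number do we mean: what kind of energy, counted from where? Let us fix our convention on the board: the level is ωB97M-V/def2-TZVP//B3LYP-D3(BJ)/def2-SVP in the gas phase and the energies are given in electronic energy, unless something else is named; a barrier is counted from the reactant at its lowest located minimum.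

We begin with the bare electronic energy, for which the calculation gives a barrier in electronic energy above the reactant at its lowest located minimum at ωB97M-V/def2-TZVP//B3LYP-D3(BJ)/def2-SVP in the gas phase that comes to 14.4 kcal/mol. Now we go through the other kinds of energy one at a time.

Zero-point energy is the energy of vibration that a molecule retains even in its lowest vibrational state. With that term included, we write a barrier in electronic energy with zero-point energy above the reactant at its lowest located minimum at ωB97M-V/def2-TZVP//B3LYP-D3(BJ)/def2-SVP in the gas phase that comes to 13.2 kcal/mol.

Enthalpy is the next kind on our list, and here the computed value is a barrier in enthalpy above the reactant at its lowest located minimum at ωB97M-V/def2-TZVP//B3LYP-D3(BJ)/def2-SVP in the gas phase that comes to 12.9 kcal/mol.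

For free energy, we put up a barrier in free energy (harmonic, 1 atm) above the reactant at its lowest located minimum at ωB97M-V/def2-TZVP//B3LYP-D3(BJ)/def2-SVP in the gas phase that comes to 13.8 kcal/mol. We can also look at this kind of energy as a shift: going from electronic energy to free energy (harmonic, 1 atm) at B3LYP-D3(BJ)/def2-SVP in the gas phase moves the barrier, counted from the reactant at its lowest located minimum, by 0.6 kcal/mol, which counts as about the same.

Next we take the low modes, and treating them differently gives a barrier in free energy (low modes after Grimme, 1 atm) above the reactant at its lowest located minimum at ωB97M-V/def2-TZVP//B3LYP-D3(BJ)/def2-SVP in the gas phase that comes to 13.6 kcal/mol.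

The standard state is the last entry in this column. With harmonic modes, the calculation arrives at a barrier in free energy (harmonic, 1 M) above the reactant at its lowest located minimum at ωB97M-V/def2-TZVP//B3LYP-D3(BJ)/def2-SVP in the gas phase that comes to 13.8 kcal/mol. With the Grimme treatment of the low modes, we note a barrier in free energy (low modes after Grimme, 1 M) above the reactant at its lowest located minimum at ωB97M-V/def2-TZVP//B3LYP-D3(BJ)/def2-SVP in the gas phase that comes to 13.6 kcal/mol.

From where else can we count? The path begins at a minimum of its own, and we can take that structure as our zero. Counting from there, the calculation has a barrier in electronic energy above the minimum at the reactant end of the path at ωB97M-V/def2-TZVP//B3LYP-D3(BJ)/def2-SVP in the gas phase that comes to 14.4 kcal/mol.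

And where does the step lead?

We find a reaction energy in electronic energy between the minima at the two ends of the path at ωB97M-V/def2-TZVP//B3LYP-D3(BJ)/def2-SVP in the gas phase that comes to -36.6 kcal/mol.

We note a reaction energy in electronic energy between the minima at the two ends of the path at B3LYP-D3(BJ)/def2-SVP in the gas phase that comes to -36.0 kcal/mol.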